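I start with what is drawn. One partner is `CC/[CH:4]=[N+:9](/C)[O-:8]`. C4 carries an ethyl group and a hydrogen. N9 carries a methyl group and a positive formal charge. O8 carries the negative one. The other partner is `CC(=O)[C:5]#[CH:7]`. C7 is the terminal carbon of the triple bond and holds only a hydrogen. C5 bears the acetyl group.

Now the product, `CC[C@H:4]1[N:9](C)[O:8][C:5](C(C)=O)=[CH:7]1`. C4-C7 forms. O8-C5 forms. That links C4, N9, O8, C5 and C7 into a ring. C4-N9 drops to a single bond. C7-C5 goes from triple to double as drawn. The acetyl group ends up on the carbon next to the ring oxygen, and the ethyl group on a stereocentre.

At the saddle point the reacting atoms form a ring of five atoms. I accept that and move on.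

How high is the barrier? And what do I mean by that word? From which starting point do I count? How does the number respond to the level, and to a solvent model?

I fix a convention: unless something else is named, an energy here is an electronic energy at ωB97M-V/def2-TZVP on geometries from B3LYP-D3(BJ)/def2-SVP in the gas phase, and a barrier is counted from the separated molecules. On that convention the calculation gives a barrier in electronic energy above the separated molecules at ωB97M-V/def2-TZVP//B3LYP-D3(BJ)/def2-SVP in the gas phase that comes to 9.1 kcal/mol.

Next, the starting point of the count. The two partners can form a complex on the way to the saddle point. Counting from it, the same saddle point has a barrier in electronic energy above the complex of the two partners at ωB97M-V/def2-TZVP//B3LYP-D3(BJ)/def2-SVP in the gas phase that comes to 17.3 kcal/mol. For the level of the geometries I ask how far apart the two zeros lie: counted from the complex of the two partners the barrier in electronic energy at B3LYP-D3(BJ)/def2-SVP in the gas phase is 10.7 kcal/mol higher than counted from the separated molecules. Keep basis-set superposition in mind: with a double-zeta basis, partners that sit close use each other's basis functions, so the complex and the saddle point both come out a few kcal/mol too low relative to the separated molecules.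

Then the level of theory. I keep every geometry fixed and change only the energy: with the saddle point and the minima on both sides kept as optimised at B3LYP-D3(BJ)/def2-SVP, the barrier in electronic energy above the separated molecules in the gas phase comes to 2.9 kcal/mol at B3LYP-D3(BJ)/def2-SVP, 7.7 kcal/mol at B3LYP-D3(BJ)/def2-TZVP, 10.5 kcal/mol at ωB97X-D/def2-TZVP and 9.1 kcal/mol at ωB97M-V/def2-TZVP. Against the geometry's own level, going from B3LYP-D3(BJ)/def2-SVP to B3LYP-D3(BJ)/def2-TZVP//B3LYP-D3(BJ)/def2-SVP, in electronic energy in the gas phase, raises the barrier, counted from the separated molecules, by 4.8 kcal/mol. Likewise, going from B3LYP-D3(BJ)/def2-SVP to ωB97X-D/def2-TZVP//B3LYP-D3(BJ)/def2-SVP, in electronic energy in the gas phase, raises the barrier, counted from the separated molecules, by 7.6 kcal/mol.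

The medium comes at the end. For toluene, going from the gas phase to a conductor-like polarizable continuum model of toluene at B3LYP-D3(BJ)/def2-SVP, in electronic energy, raises the barrier, counted from the separated molecules, by 1.4 kcal/mol. With the other toluene model, going from the gas phase to the SMD (solvation model based on density) continuum model of toluene at B3LYP-D3(BJ)/def2-SVP, in electronic energy, raises the barrier, counted from the separated molecules, by 1.3 kcal/mol. For acetonitrile, going from the gas phase to a conductor-like polarizable continuum model of acetonitrile at B3LYP-D3(BJ)/def2-SVP, in electronic energy, raises the barrier, counted from the separated molecules, by 2.5 kcal/mol. And in the remaining model, going from the gas phase to the SMD (solvation model based on density) continuum model of acetonitrile at B3LYP-D3(BJ)/def2-SVP, in electronic energy, raises the barrier, counted from the separated molecules, by 1.8 kcal/mol.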